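`C[CH:8]=[N+:3]=[N-:5].CS/[CH:4]=[CH:2]/C`

How much does the barrier of this step depend on the level of theory I pick?

Two new bonds have to be made, C8-C2 and N5-C4, in this reaction: `C[CH:8]=[N+:3]=[N-:5].CS/[CH:4]=[CH:2]/C>>CS[C@@H:4]1[N:5]=[N:3][C@@H:8](C)[C@H:2]1C`. No bond breaks outright as drawn, but C2-C4 drops to a single bond and C8-N3 drops to a single bond. The ring of the product holds five atoms, C4, N5, N3, C8 and C2, with the methylthio group on C4 and a methyl group on each of C8 and C2.

As drawn, from left to right, this step is a 1,3-dipolar cycloaddition of a diazo compound to an alkene.

At the saddle point the reacting atoms form a ring of five atoms. That saddle point and the minima on both sides were optimised at B3LYP-D3(BJ)/def2-SVP, and each other level we meet is a single point on those geometries.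

So let us put your question in parts. How high is the barrier at the geometry's own level? What does each other level give for the barrier and the reaction energy? And how far does each barrier lie from the first one?

Here the level is B3LYP-D3(BJ)/def2-SVP in the gas phase, energies are told in electronic energy and a barrier is measured from the separated molecules, save where something else is named. The calculation gives the step an 11.5 kcal/mol barrier at B3LYP-D3(BJ)/def2-SVP in the gas phase, in electronic energy, above the separated molecules. For the overall change it has a reaction energy of -34.0 kcal/mol at B3LYP-D3(BJ)/def2-SVP in the gas phase, in electronic energy, between the separate, relaxed molecules of the two sides.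

Now take the other levels one by one. Here the step faces an 18.7 kcal/mol barrier at B3LYP/6-31G(d)//B3LYP-D3(BJ)/def2-SVP in the gas phase, in electronic energy, above the separated molecules. The two sides of the reaction are linked by a reaction energy of -29.5 kcal/mol at B3LYP/6-31G(d)//B3LYP-D3(BJ)/def2-SVP in the gas phase, in electronic energy, between the separate, relaxed molecules of the two sides. With B3LYP-D3(BJ)/def2-SVP as the reference, B3LYP/6-31G(d)//B3LYP-D3(BJ)/def2-SVP gives a barrier, counted from the separated molecules, that is 7.2 kcal/mol higher, in electronic energy in the gas phase.

Next comes the second of them. The step now has a 10.2 kcal/mol barrier at B3LYP-D3(BJ)/6-31G(d)//B3LYP-D3(BJ)/def2-SVP in the gas phase, in electronic energy, above the separated molecules. For the overall change, the computed value is a reaction energy of -37.6 kcal/mol at B3LYP-D3(BJ)/6-31G(d)//B3LYP-D3(BJ)/def2-SVP in the gas phase, in electronic energy, between the separate, relaxed molecules of the two sides. With B3LYP-D3(BJ)/def2-SVP as the reference, B3LYP-D3(BJ)/6-31G(d)//B3LYP-D3(BJ)/def2-SVP gives a barrier, counted from the separated molecules, that is 1.3 kcal/mol lower, in electronic energy in the gas phase.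

Then comes the third. In the calculation the step shows a 13.9 kcal/mol barrier at B3LYP-D3(BJ)/def2-TZVP//B3LYP-D3(BJ)/def2-SVP in the gas phase, in electronic energy, above the separated molecules. Its two sides are linked by a reaction energy of -29.6 kcal/mol at B3LYP-D3(BJ)/def2-TZVP//B3LYP-D3(BJ)/def2-SVP in the gas phase, in electronic energy, between the separate, relaxed molecules of the two sides. With B3LYP-D3(BJ)/def2-SVP as the reference, B3LYP-D3(BJ)/def2-TZVP//B3LYP-D3(BJ)/def2-SVP gives a barrier, counted from the separated molecules, that is 2.4 kcal/mol higher, in electronic energy in the gas phase.

One last level remains. The step meets a 17.5 kcal/mol barrier at ωB97X-D/def2-TZVP//B3LYP-D3(BJ)/def2-SVP in the gas phase, in electronic energy, above the separated molecules. For the overall change, the computed value is a reaction energy of -36.8 kcal/mol at ωB97X-D/def2-TZVP//B3LYP-D3(BJ)/def2-SVP in the gas phase, in electronic energy, between the separate, relaxed molecules of the two sides. With B3LYP-D3(BJ)/def2-SVP as the reference, ωB97X-D/def2-TZVP//B3LYP-D3(BJ)/def2-SVP gives a barrier, counted from the separated molecules, that is 6.0 kcal/mol higher, in electronic energy in the gas phase.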